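The forecaster's first thought on seeing the structures was of where an electron pair would go. Here is the step as drawn, for later me: `CC(C)(C)[C@@H:7]([C:9](=[O:6])[O-:1])[N+:3](=[O:4])[O-:5]>>CC(C)(C)/[CH:7]=[N+:3](\[O-:4])[O-:5].[C:9](=[O:6])=[O:1]`. As drawn, from left to right, this step is a loss of carbon dioxide from a nitroacetate anion.

Reading the left side atom by atom: C7 carries a hydrogen, a tert-butyl group, the nitro nitrogen N3 and the carboxylate carbon C9. N3 holds O4 and O5, and C9 holds O1 and O6. The drawing puts a negative charge on O1, a positive charge on N3 and a negative charge on O5. On the right, C9 has gone off with both of its oxygens as carbon dioxide. C7 keeps its hydrogen and its tert-butyl group. N3 is still drawn positive, and O4 and O5 are now both drawn negative, so the drawn net charge stays that of a single anion. In bond terms, C9-C7 breaks, C7-N3 rises to a double bond, N3-O4 drops to a single bond and O1-C9 rises to a double bond.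

Now the forecast, kept apart from everything computed. The forecaster pictured the pair of the breaking bond flowing into the nitro group. It reasoned that the charge starting on O1 and O6 would end up spread over O4 and O5. The forecaster thought of the step as unimolecular and heterolytic. The forecaster judged the nitro group an excellent electron sink, and it reasoned that the departing pair should be well stabilized. That stabilization should bring the barrier down. The forecaster expected some relief around the tert-butyl group as C7 planarized, and this should lower the barrier a little. Inductive donation from that group should partly cancel the gain. The forecaster concluded with one figure for the barrier.

For the geometry, the forecaster pictured C9-C7 stretching while C7 flattened toward trigonal. It expected the nitro group to rotate until its nitrogen-oxygen pi system lined up with the breaking bond. It expected the carboxylate to have only partly straightened toward linear carbon dioxide at the saddle point. The forecaster reasoned that conjugation would stabilize the cleavage. It guessed a definite length for C9-C7 at the transition state, and it judged that transition state to be central.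

On to the calculation. The saddle point carries a single imaginary frequency of 364i cm-1. The path has a single stage.

Start with the bond that breaks. The optimised structures have a C9-C7 distance of 1.58 Å at the reactant end of the path and a C9-C7 distance of 2.32 Å at the transition state. The forecast of 2.05 Å for C9-C7 proved 0.27 Å too short.

Bond orders come next, and a note on what they are: bond orders are Wiberg bond orders in the IAO basis and charges are IAO charges, at B3LYP-D3(BJ)/ma-def2-SVP (with p functions on hydrogen). The breaking bond shows a C9-C7 bond order of 0.21 at the transition state. Around C9 the same structure has an O1-C9 bond order of 1.80 and a C9-O6 bond order of 1.81. On the nitro side there are a C7-N3 bond order of 1.30, an N3-O4 bond order of 1.28 and an N3-O5 bond order of 1.25. How far has the breaking bond come? C9-C7 has covered 75% of the way to its product bond order. And where on the path does the saddle point lie? The blind forecast that the transition state would be central does not hold: this is a late transition state.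

The two carbons of the breaking bond are worth a line each. C9 carries a charge of 0.52 e on C9 at the reactant end of the path and a charge of 0.63 e on C9 at the transition state. C7 carries a charge of -0.12 e on C7 at the reactant end of the path and a charge of -0.23 e on C7 at the transition state.

Now the energies, with the convention written down once: unless the sentence names something else, read every energy as electronic energy with zero-point energy at ωB97M-V/def2-TZVP on geometries from B3LYP-D3(BJ)/ma-def2-SVP (with p functions on hydrogen) in a conductor-like polarizable continuum model of water and every barrier as measured from the minimum at the reactant end of the path; the geometries were optimised in that medium too. Begin with the overall step, which comes to a reaction energy of 9.3 kcal/mol in electronic energy with zero-point energy between the minima at the two ends of the path at ωB97M-V/def2-TZVP//B3LYP-D3(BJ)/ma-def2-SVP (with p functions on hydrogen) in a conductor-like polarizable continuum model of water.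

Then the barrier, medium by medium. For the first medium, the barrier, counted from the reactant at its lowest located minimum, rises by 4.4 kcal/mol on the way from the gas phase into a conductor-like polarizable continuum model of dichloromethane, at B3LYP-D3(BJ)/ma-def2-SVP (with p functions on hydrogen), both on the geometries optimised in a conductor-like polarizable continuum model of water, in electronic energy. For the second, the barrier, counted from the reactant at its lowest located minimum, rises by 4.8 kcal/mol on the way from the gas phase into a conductor-like polarizable continuum model of acetonitrile, at B3LYP-D3(BJ)/ma-def2-SVP (with p functions on hydrogen), both on the geometries optimised in a conductor-like polarizable continuum model of water, in electronic energy. For the third, the barrier, counted from the reactant at its lowest located minimum, rises by 4.9 kcal/mol on the way from the gas phase into a conductor-like polarizable continuum model of water, at B3LYP-D3(BJ)/ma-def2-SVP (with p functions on hydrogen), both on the geometries optimised in a conductor-like polarizable continuum model of water, in electronic energy.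

The height of the barrier is the last question in these notes. Level after level on the same structures (the saddle point and the minima on both sides, from B3LYP-D3(BJ)/ma-def2-SVP (with p functions on hydrogen)), the barrier in electronic energy with zero-point energy above the minimum at the reactant end of the path in a conductor-like polarizable continuum model of water reads 14.4 kcal/mol at B3LYP-D3(BJ)/ma-def2-SVP (with p functions on hydrogen), 11.9 kcal/mol at B3LYP-D3(BJ)/def2-TZVP, 16.3 kcal/mol at M06-2X/def2-TZVP, 15.4 kcal/mol at PBE0-D3(BJ)/def2-TZVP and 17.7 kcal/mol at ωB97M-V/def2-TZVP. The blind forecast of 22.0 kcal/mol for the barrier in electronic energy with zero-point energy above the minimum at the reactant end of the path at ωB97M-V/def2-TZVP//B3LYP-D3(BJ)/ma-def2-SVP (with p functions on hydrogen) in a conductor-like polarizable continuum model of water proved 4.3 kcal/mol too high.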